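`CC[N+:7]([B-:6](C)(C)[CH2:2][CH:9]=[CH2:8])=[CH2:3]`

Six atoms make the ring to watch: B6, C2, C9, C8, C3 and N7, in that order around it. The loop is open between C8 and C3, where the reactant has no bond. The step as drawn, with labels on the reacting atoms, is `CC[N+:7]([B-:6](C)(C)[CH2:2][CH:9]=[CH2:8])=[CH2:3]>>CC[N:7]([B:6](C)C)[CH2:3][CH2:8][CH:9]=[CH2:2]`. Without labels, the left side is `C=CC[B-](C)(C)[N+](=C)CC` and the right side is `C=CCCN(CC)B(C)C`.

As drawn, from left to right, this step is a transfer of the allyl group from boron to the imine carbon within the adduct of an allylborane with an imine, over a ring of six, giving an aminoborane.

On the left, B6 carries two methyl groups and the allyl chain, which is attached through C2. C2 is joined to C9 by a single bond, and C9 is joined to the terminal carbon C8 by a double bond. N7 carries an ethyl group, is bonded to B6 and is double-bonded to the methylene carbon C3. The formal charges are minus on B6 and plus on N7. On the right, both formal charges are gone. B6 carries its two methyl groups and N7, N7 carries the ethyl group and C3, and C3 is bonded to C8. C8 is joined to C9 by a single bond, and C9 is double-bonded to C2, which is now the terminal carbon.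

Reading across the arrow, C8-C3 forms and C2-B6 breaks. C8-C9 drops to a single bond, C9-C2 rises to a double bond, and N7-C3 drops to a single bond. B6 and N7 are joined on both sides of the arrow. So the chain leaves boron at C2 and is attached to C3 through C8.

Two conventions for everything below. Unless something else is named, an energy here is an electronic energy at B3LYP-D3(BJ)/def2-SVP in the gas phase, and a barrier is counted from the minimum at the reactant end of the path. Also, bond orders are Wiberg bond orders in the IAO basis and charges are IAO charges. The path has a single stage.

Where does the transition state lie? The transition state lies at 32% of the stretch of the path in which the bonds change.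

How long are C8-C3 and C2-B6 there, and which bond orders do they carry? 32% into the stretch of the path in which the bonds change, the electronic energy at B3LYP-D3(BJ)/def2-SVP in the gas phase stands at 3.7 kcal/mol above the minimum at the reactant end of the path; C8-C3 is 2.17 Å long (bond order 0.39), C2-B6 is 1.87 Å long (0.59).

How high is the barrier? The calculation gives a 3.7 kcal/mol barrier in electronic energy above the minimum at the reactant end of the path at B3LYP-D3(BJ)/def2-SVP in the gas phase. Beside it stands a 6.7 kcal/mol barrier in electronic energy above the minimum at the reactant end of the path at ωB97M-V/def2-TZVP//B3LYP-D3(BJ)/def2-SVP in the gas phase.

How far have the bond changes come at this saddle point? Judged by how far the bond changes have come at the transition state, 32% on average (under 40% early, over 60% late), the transition state is early; the per cent of the stretch says where it lies on the way, which is another measure.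

And C8-C3 and C2-B6 close to the end of the stretch? 98% into the stretch of the path in which the bonds change, the electronic energy at B3LYP-D3(BJ)/def2-SVP in the gas phase stands at 21.1 kcal/mol below the minimum at the reactant end of the path; C8-C3 is 1.57 Å long (bond order 0.95), C2-B6 is 2.64 Å long (0.07). The point at 98% of that stretch is not the path's end: its energy stands 5.7 kcal/mol above the minimum at the product end of the path. The step has a reaction energy in electronic energy between the minima at the two ends of the path at B3LYP-D3(BJ)/def2-SVP in the gas phase that comes to -26.8 kcal/mol.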